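Read from left to right, `CCC(=O)[C:7]1=[C:5](Cl)[CH2:6][N:8]=[N:3][CH2:1]1>>CCC(=O)[C:7]([C:5](Cl)=[CH2:6])=[CH2:1].[N:8]#[N:3]` puts a chlorine atom on C5 and a propanoyl group on C7, the propanoyl group being bonded through its carbonyl carbon. C5 and C7 are joined by a carbon-carbon double bond, and each of them carries one substituent and no hydrogen. C1 and C6 are methylene carbons, each with two hydrogens and no other group; C1 stands next to C7 and the propanoyl group, C6 next to C5 and the chlorine. N3 and N8 are joined by a double bond and bear no substituent; N3 is bonded to C1 and N8 to C6. Around the ring, the atoms run C1, N3, N8, C6, C5, C7 and back to C1. The reactant `CCC(=O)C1=C(Cl)CN=NC1` is a six-membered ring of four carbon atoms and two adjacent nitrogen atoms. As drawn, from left to right, this step is a retro-Diels-Alder loss of dinitrogen from a 3,6-dihydropyridazine to a diene. The products are the diene `C=C(Cl)C(=C)C(=O)CC` and dinitrogen `N#N`.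

Two bonds break, C6-N8 and C1-N3, and the ring opens at these two places. No bond forms between atoms that are unbonded in the reactant; every other change is a change of order between atoms already bonded. C6-C5 rises to a double bond, and C7-C1 rises to a double bond. C5-C7 drops to a single bond. N3-N8 rises to a triple bond. The carbon chain C6, C5, C7, C1 stays unbroken from reactant to diene, now with a double bond at each end and a single bond in the middle. Chlorine stays on C5 and the propanoyl group on C7, so both substituents stand on the inner carbons of that chain, and C1 and C6 are its two methylene ends. Neither C1 nor C6 carries a substituent of its own, so each breaking bond runs from a methylene carbon to a nitrogen atom. The carbon ends of these two bonds differ in their neighbours: C1 is bonded to the carbon that bears the propanoyl group, and C6 to the carbon that bears the chlorine. The two nitrogen atoms leave as one molecule, bonded to each other and to nothing else.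

A bond's progress is the share made of its change in Wiberg bond order from end to end of the path; the energies, electronic, in the gas phase, at B3LYP-D3(BJ)/def2-SVP, count from the minimum at the reactant end of the path. The barrier comes to 11.0 kcal/mol, the reaction energy to -29.5 kcal/mol. The saddle point in numbers: C6-N8 1.99 Å (bond order 0.48) and C1-N3 1.73 Å (bond order 0.65). There the two breaking bonds have come 41% of their way on the mean; in its class, 274 steps computed alike, the median is 38% and eight of ten lie between 35% and 41%: this step lies at the upper edge of that span, within a point of its end. Halved at the median of their reaction energies, -31.5 kcal/mol, these steps show a median of 38% at the saddle points of the more downhill half and of 39% in the other half: within a point of each other: in this class the two halves do not part; this step is of the less downhill half. Beside two other classes computed alike, from the most downhill on, each with its median reaction energy and the median of how far the bonds have come at its saddle points: this step's own class, 274 steps: -31.5 kcal/mol, 38%; 251 steps of the kind a [2+2] cycloaddition of two ketenes to a 4-alkylidene beta-lactone (the diketene type): -30.8 kcal/mol, 33%; 632 steps of the kind an electrocyclic ring opening of a cyclobutenone to a vinylketene: -1.5 kcal/mol, 59%. In this step's class the bonds have come within 3 points of the class's median in eight of ten or more of the steps: so much to allow for on a next step of the class. With the geometries unchanged, a better level, ωB97M-V/def2-TZVP, gives this step a reaction energy of -36.0 kcal/mol. At ωB97M-V/def2-TZVP the median reaction energy for this step's class would be about -36 kcal/mol in place of -31.5 kcal/mol.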